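`C=[C:3](C)[C:8](C)(O)[C-:6]=[NH2+:1]`

The ring in which the bonds change has three atoms: C3, C8 and C6. In the reactant `C=[C:3](C)[C:8](C)(O)[C-:6]=[NH2+:1]`, C8 is a carbon bearing four groups, namely a methyl group, a hydroxyl group, the alkenyl carbon C3 and the carbon C6. C6 is drawn with a negative formal charge and a double bond to N1, which carries two hydrogens and a positive formal charge. In the product `C=[C:3](C)/[C:6]([NH2:1])=[C:8](/C)O`, the alkenyl group stands on C6, N1 is a neutral amino nitrogen, and C6 and C8 are joined by a double bond. The whole change is `C=[C:3](C)[C:8](C)(O)[C-:6]=[NH2+:1]>>C=[C:3](C)/[C:6]([NH2:1])=[C:8](/C)O`.

Read off the drawings, this is the shift of a carbon substituent from one atom to its neighbour. C8-C3 breaks. C6-C3 forms. C6-N1 drops to a single bond, and C6-C8 rises to a double bond. The terminal methylene group and the methyl group attached to C3 are drawn the same on both sides, as are the methyl and hydroxyl groups on C8.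

The drawings leave several things open. How high is the barrier for moving C3 across? Where on the path does the transition state lie? How do the lengths and bond orders of C6-C3 and C8-C3 stand at given points of the path? Does the path contain any resting place between the two ends?

Two conventions are needed to follow the path. For what is counted as a bond, bond orders are Wiberg bond orders in the IAO basis. For the energies, barriers are counted from the minimum at the reactant end of the path; unless something else is named they are given in electronic energy, in the gas phase, at B3LYP-D3(BJ)/def2-SVP.

On the last question, the calculation gives a plain result: the path runs in one stage. The migrating carbon C3 is then the atom to watch, through its two distances to C8 and to C6. On the reactant side of the summit, 24% into the stretch of the path in which the bonds change, the electronic energy at B3LYP-D3(BJ)/def2-SVP in the gas phase stands at 18.6 kcal/mol above the minimum at the reactant end of the path; C6-C3 is 2.00 Å long (bond order 0.24), C8-C3 is 1.71 Å long (0.75).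

The next thing to locate is the summit itself. According to the calculation, the transition state comes at 50% of the stretch of the path in which the bonds change, and judged by how far the bond changes have come, the transition state is central. For the two bonds of C3, the calculation places two marks: C6-C3 is half changed at 47% of the stretch of the path in which the bonds change, and C8-C3 is half changed at 50% of that stretch. These marks are all that is given on their sequence.

The height of the summit is what the calculation gives as a 28.0 kcal/mol barrier in electronic energy above the minimum at the reactant end of the path at B3LYP-D3(BJ)/def2-SVP in the gas phase. A single-point treatment on the same geometries gives a 30.7 kcal/mol barrier in electronic energy above the minimum at the reactant end of the path at ωB97M-V/def2-TZVP//B3LYP-D3(BJ)/def2-SVP in the gas phase.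

What remains is the product side, where the question is how C3 stands relative to its old and its new partner close to the end of the stretch. There, 95% into the stretch of the path in which the bonds change, the electronic energy at B3LYP-D3(BJ)/def2-SVP in the gas phase stands at 11.2 kcal/mol above the minimum at the reactant end of the path; C6-C3 is 1.52 Å long (bond order 1.01), C8-C3 is 2.21 Å long (0.09).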